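What has to change in `CC(C)[S@@:9](=O)[O:6][CH2:1][CH:8]=[C:5](C)C>>CC(C)[S:9](=O)([C:5](C)(C)[CH:8]=[CH2:1])=[O:6]`?

The bond C5-S9 has to be made and the bond C1-O6 has to be broken. As drawn, from left to right, this step is a [2,3] rearrangement of an allyl sulfinate to an allyl sulfone. On the left, the sulfur S9 carries an isopropyl group, one oxygen drawn with a double bond and O6 drawn with a single bond, and it is a stereocentre as drawn. O6 is joined to the methylene carbon C1, C1 to the alkene carbon C8, which bears one hydrogen, and C8 by a double bond to C5, the alkene carbon that bears two methyl groups. The molecule on the right is an isomer of it. There S9 carries the isopropyl group, C5 and two oxygens drawn with double bonds, one of them O6. C5 bears two methyl groups, S9 and C8, and no hydrogen. C1 is the methylene end of a terminal alkene. C8-C1 rises to a double bond, C5-C8 drops to a single bond, and O6-S9 rises to a double bond. The right side shows no stereocentre at S9, whose two oxygens are drawn alike.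

The comparison is of electronic energies in the gas phase; both levels are run on one set of geometries, from B3LYP-D3(BJ)/def2-SVP; a reaction energy is the difference between the reactant and the product, each at its lowest located minimum. This step's reaction energy reads 4.5 kcal/mol at B3LYP-D3(BJ)/def2-SVP and -7.4 kcal/mol at B3LYP-D3(BJ)/def2-TZVP; the shift is -11.9 kcal/mol; the reaction energy's sign turns between the two levels. Among the 98 steps counted for this class, the shift has its median at -14.5 kcal/mol; -15.4 kcal/mol to -12.7 kcal/mol holds eight of ten; this step, one of those counted, lies over that span. For a further step in this class, the class's rule gives that step's reaction energy at B3LYP-D3(BJ)/def2-TZVP as the one at B3LYP-D3(BJ)/def2-SVP less 14.5 kcal/mol, with a margin of 1.8 kcal/mol, as far as that span reaches from the median; what the margin covers is the shift's spread among the counted steps, not the error of either level. For this step the rule yields 4.5 kcal/mol less 14.5 kcal/mol, that is -10.0 kcal/mol; the value computed at B3LYP-D3(BJ)/def2-TZVP is -7.4 kcal/mol, 2.6 kcal/mol away, outside the margin; the rule aside, 11.9 kcal/mol separates the value at B3LYP-D3(BJ)/def2-SVP from the value at B3LYP-D3(BJ)/def2-TZVP.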